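The step `[CH:5]#[N+:9][S-:4].C[C:3](c1cccs1)=[O:7]>>C[C@:3]1(c2cccs2)[S:4][N:9]=[CH:5][O:7]1` needs two new bonds, C5-O7 and S4-C3. O7-C3 drops to a single bond, and C5-N9, drawn triple in the reactant, is drawn double in the product. The nitrile sulfide carries a formal positive charge on N9 and a formal negative charge on S4, while the ketone carbon C3 bears a methyl group and a thiophene ring. S4 joins C3 and C5 joins O7, so a ring closes. The product carries a five-membered ring. As drawn, from left to right, this step is a 1,3-dipolar cycloaddition of a nitrile sulfide to a carbonyl group.

How high is the saddle point that joins these two ends, and which of the numbers that can be quoted for it is meant by "the barrier"? How far do the kind of energy, the level and the medium move it?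

To start from one fixed convention, energies are given in electronic energy at ωB97M-V/def2-TZVP//B3LYP-D3(BJ)/def2-SVP in the gas phase and a barrier is counted from the separated molecules, unless something else is named. For this saddle point the calculation finds a 10.0 kcal/mol barrier in electronic energy above the separated molecules at ωB97M-V/def2-TZVP//B3LYP-D3(BJ)/def2-SVP in the gas phase. The zero-point term brings an 11.4 kcal/mol barrier in electronic energy with zero-point energy above the separated molecules at ωB97M-V/def2-TZVP//B3LYP-D3(BJ)/def2-SVP in the gas phase. The enthalpy stands as a 10.6 kcal/mol barrier in enthalpy above the separated molecules at ωB97M-V/def2-TZVP//B3LYP-D3(BJ)/def2-SVP in the gas phase. The harmonic free energy comes out as a 22.4 kcal/mol barrier in free energy (harmonic, 1 atm) above the separated molecules at ωB97M-V/def2-TZVP//B3LYP-D3(BJ)/def2-SVP in the gas phase. Treating the low modes after Grimme yields a 23.1 kcal/mol barrier in free energy (low modes after Grimme, 1 atm) above the separated molecules at ωB97M-V/def2-TZVP//B3LYP-D3(BJ)/def2-SVP in the gas phase.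

For a dissolved species, the standard state of a free energy is a fixed reference concentration, whereas a gas is referred to a fixed pressure. On that concentration reference, the harmonic treatment gives a 20.5 kcal/mol barrier in free energy (harmonic, 1 M) above the separated molecules at ωB97M-V/def2-TZVP//B3LYP-D3(BJ)/def2-SVP in the gas phase. The treatment after Grimme gives a 21.2 kcal/mol barrier in free energy (low modes after Grimme, 1 M) above the separated molecules at ωB97M-V/def2-TZVP//B3LYP-D3(BJ)/def2-SVP in the gas phase.

The level of theory is a separate matter from the kind of energy. Across the levels, keeping the structures of the saddle point and of the minima on both sides as B3LYP-D3(BJ)/def2-SVP gave them, the barrier in electronic energy above the separated molecules in the gas phase is 5.4 kcal/mol at B3LYP-D3(BJ)/def2-SVP, 5.7 kcal/mol at B3LYP-D3(BJ)/6-31G(d), 11.4 kcal/mol at M06-2X/def2-TZVP, 9.8 kcal/mol at ωB97X-D/def2-SVP and 10.0 kcal/mol at ωB97M-V/def2-TZVP. Each can be set beside the level of the geometry itself. For the smaller basis set of the older form, going from B3LYP-D3(BJ)/def2-SVP to B3LYP-D3(BJ)/6-31G(d)//B3LYP-D3(BJ)/def2-SVP, in electronic energy in the gas phase, moves the barrier, counted from the separated molecules, by 0.3 kcal/mol: the two values count as about the same. The two other functionals behave as follows: going from B3LYP-D3(BJ)/def2-SVP to M06-2X/def2-TZVP//B3LYP-D3(BJ)/def2-SVP, in electronic energy in the gas phase, raises the barrier, counted from the separated molecules, by 6.0 kcal/mol, and going from B3LYP-D3(BJ)/def2-SVP to ωB97X-D/def2-SVP//B3LYP-D3(BJ)/def2-SVP, in electronic energy in the gas phase, raises the barrier, counted from the separated molecules, by 4.4 kcal/mol.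

Continuum solvents come last, each treated with two models. For the one, at B3LYP-D3(BJ)/def2-SVP, in electronic energy, a conductor-like polarizable continuum model of acetonitrile in place of the gas phase raises the barrier, counted from the separated molecules, by 4.0 kcal/mol, and at B3LYP-D3(BJ)/def2-SVP, in electronic energy, the SMD (solvation model based on density) continuum model of acetonitrile in place of the gas phase raises the barrier, counted from the separated molecules, by 4.1 kcal/mol. For the other, at B3LYP-D3(BJ)/def2-SVP, in electronic energy, a conductor-like polarizable continuum model of toluene in place of the gas phase raises the barrier, counted from the separated molecules, by 2.0 kcal/mol, and at B3LYP-D3(BJ)/def2-SVP, in electronic energy, the SMD (solvation model based on density) continuum model of toluene in place of the gas phase raises the barrier, counted from the separated molecules, by 2.7 kcal/mol.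

The step carries a reaction energy of -20.0 kcal/mol in electronic energy between the minima at the two ends of the path at B3LYP-D3(BJ)/def2-SVP in the gas phase. It also carries a reaction energy of -28.8 kcal/mol in electronic energy between the minima at the two ends of the path at ωB97M-V/def2-TZVP//B3LYP-D3(BJ)/def2-SVP in the gas phase.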